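Student: Given `C[C@:6]1(c2ccc(F)cc2)[CH:4]=[CH:7][O:2]1>>C/[C:6](c1ccc(F)cc1)=[CH:4]/[CH:7]=[O:2]`, how far along its path does the saddle point of this step lie, and where does that stand among steps of its kind?

Tutor: Let us begin with the bonds, one label at a time. O2-C6 breaks, and three further bonds change their order: O2-C7, C4-C6 and C7-C4. No bond forms between atoms that are apart in the reactant.

As drawn, from left to right, this step is a four-electron ring opening of a 2H-oxete.

Now let us read the reactant slowly. It is a four-membered ring of one oxygen and three carbons, and the ring holds one carbon-carbon double bond. Going round it, O2 is joined to C6, C6 to C4, C4 to C7, and C7 back to O2. The double bond lies between C4 and C7, and each of those two carbons carries one hydrogen. O2 carries nothing beyond its two ring bonds.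

All the substitution sits on C6, the saturated ring carbon next to O2. It bears a methyl group and a para-fluorophenyl group, and the drawing gives it a defined configuration.

Next, take the ring apart with the labels in hand. O2-C6 breaks, and the ring is open. O2-C7 rises to a double bond. C7 is now the carbon of an aldehyde group and keeps its hydrogen. C7-C4 drops to a single bond. C4-C6 rises to a double bond.

No hydrogen moves, and the product is an isomer of the reactant: an open-chain unsaturated aldehyde. Its chain reads O2, C7, C4, C6, with double, single and double bonds in turn. C6 now stands at the end of that chain, still bearing the methyl group and the para-fluorophenyl group, and it is no longer a stereocentre. Across C4-C6 the drawing places C7 on the side of the para-fluorophenyl group, with the methyl group on the opposite side.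

At B3LYP-D3(BJ)/def2-SVP in the gas phase: electronic energies, counted from the minimum at the reactant end of the path; a bond's progress is the share made of its change in Wiberg bond order between the path's two ends. The step has a barrier of 21.0 kcal/mol and a reaction energy of -26.6 kcal/mol. At the saddle point O2-C6 measures 2.09 Å (bond order 0.39). The breaking bond has come 61% of its way at the saddle point; the 209 steps of its class computed alike show a median of 48%, eight of ten between 45% and 57%: this step lies over the upper end of that span. Halved at the median of their reaction energies, -27.6 kcal/mol, these steps show a median of 48% at the saddle points of the more downhill half and of 50% in the other half: 2 points apart, the more downhill half the less far along, but step by step the tie is weak (a correlation of +0.23 between reaction energy and progress; under +0.50): in this class the two halves do not part clearly; this step is of the less downhill half. Three classes, computed alike and ordered by their median reaction energies, each with that median and, behind it, the median of how far the bonds have come at its saddle points: 67 steps of the kind an allylboration of an aldehyde: -36.4 kcal/mol, 38%; this step's own class, 209 steps: -27.6 kcal/mol, 48%; 333 steps of the kind a cheletropic loss of carbon monoxide from a cyclic ketone to a diene: +28.4 kcal/mol, 58%. In this step's class the bonds have come within 9 points of the class's median in eight of ten or more of the steps: so much to allow for on a next step of the class.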